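I start from the drawing: `O=[N+]([O-])c1ccc(-c2cc[c:2](-[c:7]3[n:3][o:6][c:1](=O)[o:4]3)cn2)cc1>>O=[C:1]=[O:6].O=[N+]([O-])c1ccc(-c2cc[c:2]([N:3]=[C:7]=[O:4])cn2)cc1`. C7 carries the pyridine ring through C2, and that pyridine ring also carries a nitrophenyl group. C7 sits in a five-membered ring with N3, O6, C1 and O4. C1 carries a carbonyl oxygen outside that ring. On the right I find two molecules, carbon dioxide and an isocyanate. In the isocyanate, the pyridine ring stands on N3.

Now I go through the bonds one at a time. C2-N3 forms. C2-C7 breaks. N3-O6 breaks. C1-O4 breaks. C7-O4 rises to a double bond. O6-C1 rises to a double bond too. That settles what the step has to do.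

As drawn, from left to right, this step is a loss of carbon dioxide from a dioxazolone to an isocyanate (the Lossen type).

The saddle point and the minima on both sides were optimised at B3LYP-D3(BJ)/def2-SVP in gas phase. The other two levels, B3LYP-D3(BJ)/6-31G(d) and M06-2X/6-311+G(d,p), are single points on those geometries. Three questions are open for me. How high is the saddle point at each level? How far apart do the levels put it? What is the reaction energy at each level?

Unless something else is named, an energy here is an electronic energy at B3LYP-D3(BJ)/def2-SVP in the gas phase, and a barrier is counted from the reactant at its lowest located minimum.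

I take the shifts before the barriers. I begin by keeping one functional and changing the basis set. Going from B3LYP-D3(BJ)/def2-SVP to B3LYP-D3(BJ)/6-31G(d)//B3LYP-D3(BJ)/def2-SVP, in electronic energy in the gas phase, moves the barrier, counted from the reactant at its lowest located minimum, by 1.0 kcal/mol, which counts as about the same. Next I change functional and basis set at once. Going from B3LYP-D3(BJ)/def2-SVP to M06-2X/6-311+G(d,p)//B3LYP-D3(BJ)/def2-SVP, in electronic energy in the gas phase, raises the barrier, counted from the reactant at its lowest located minimum, by 4.6 kcal/mol.

Now I write down the barriers themselves, in that same order of levels. Keeping the structures of the saddle point and of the minima on both sides as B3LYP-D3(BJ)/def2-SVP gave them, the barrier in electronic energy above the reactant at its lowest located minimum in the gas phase is 42.3 kcal/mol at B3LYP-D3(BJ)/def2-SVP, 41.3 kcal/mol at B3LYP-D3(BJ)/6-31G(d) and 46.9 kcal/mol at M06-2X/6-311+G(d,p).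

I turn to the two ends of the step, with carbon dioxide and the isocyanate as separate molecules. I keep the same order of levels here. The calculation gives a -42.4 kcal/mol reaction energy in electronic energy between the separate, relaxed molecules of the two sides at B3LYP-D3(BJ)/def2-SVP in the gas phase. Next I have a -37.3 kcal/mol reaction energy in electronic energy between the separate, relaxed molecules of the two sides at B3LYP-D3(BJ)/6-31G(d)//B3LYP-D3(BJ)/def2-SVP in the gas phase. I close with a -42.9 kcal/mol reaction energy in electronic energy between the separate, relaxed molecules of the two sides at M06-2X/6-311+G(d,p)//B3LYP-D3(BJ)/def2-SVP in the gas phase.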